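`CC(=O)c1ccc([C:6]#[N+:2][CH-:3][C:5](C)=[CH2:1])cc1`

C6-C1 has to be made, and one bond each of C6-N2 and C5-C1 has to be given up, in this reaction: `CC(=O)c1ccc([C:6]#[N+:2][CH-:3][C:5](C)=[CH2:1])cc1>>CC(=O)c1ccc([C:6]2=[N:2][CH:3]=[C:5](C)[CH2:1]2)cc1`. The step drawn here, read from left to right, is a 1,5-electrocyclisation of a C-vinyl nitrile ylide. The reactant contains a single ring, the benzene ring, which bears an acetyl group and, in the para position to it, the carbon C6. C6 is the carbon of a triple bond to N2, and N2 carries a formal positive charge. C3 carries one hydrogen and a formal negative charge. C3 is joined by a single bond to C5, and C5, which carries a methyl group, is the inner carbon of the double bond C5-C1, with C1 as its methylene end. The product contains two rings, the benzene ring and a new five-membered ring of four carbons and one nitrogen. It carries no formal charge. The new bond is C6-C1, which joins the carbon bearing the aryl group to the methylene end and closes the ring. C6-N2 is a double bond on the product side, and the third bond between these two atoms is gone. C5-C1 drops to a single bond, and C3-C5 rises to a double bond. The five-membered ring has two double bonds, C6-N2 and C3-C5, and C1, the ring atom between C5 and C6, carries two hydrogens. Each reaction energy is the difference between the reactant and the product, each at its lowest located minimum: what the product side has, less what the reactant side has; a single level serves throughout, B3LYP-D3(BJ)/def2-SVP in the gas phase, for geometries and harmonic frequencies too; in this class one molecule becomes another; free energies are for ideal gases at 298.15 K, each species at 1 atm. This step's reaction energy is -43.4 kcal/mol in electronic energy and -39.5 kcal/mol in free energy: a correction of +3.9 kcal/mol. The correction splits into +1.2 kcal/mol from zero-point energy and thermal enthalpy and +2.7 kcal/mol from the entropy term. Whatever the class, over 14,077 computed steps in which one molecule becomes another, the largest with 26 non-hydrogen atoms, the corrections have their median at 0.0 kcal/mol; -1.7 kcal/mol to +2.8 kcal/mol holds four in five; where no class is known, nothing is added to the electronic reaction energy; keep a margin of 2.8 kcal/mol. Within the class, over 99 counted steps, the correction has its median at +3.4 kcal/mol; +2.6 kcal/mol to +4.0 kcal/mol holds four of five; the step told here stands inside that range. For a further step of the class: add 3.4 kcal/mol to its electronic reaction energy to obtain the one in free energy; margin 0.8 kcal/mol, that range's farthest reach from its median; the two margins come from how far the corrections scatter; the error of the level itself is in neither. Here the rule by the count of molecules leaves -43.4 kcal/mol as it stands, and the calculation gives -39.5 kcal/mol: a gap of 3.9 kcal/mol, outside that rule's margin of 2.8 kcal/mol. Worked with the class's median, -43.4 kcal/mol plus 3.4 kcal/mol comes to -40.0 kcal/mol, 0.5 kcal/mol from the computed -39.5 kcal/mol, inside the class's margin of 0.8 kcal/mol; on this step the class's rule is the closer of the two. On the same geometries the more reliable ωB97M-V/def2-TZVP gives this step an electronic reaction energy of -51.0 kcal/mol.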